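`CC(=O)C[CH2:5][c:7]1[n:2][o:9][c:4](=O)[o:8]1`

I start with what is attached where. C5 is a methylene carbon, and it sits on C7. A second methylene joins C5 to a ketone group. The reactant holds a five-membered ring. C7 sits in that ring between N2 and O8. N2 is bonded to O9, and O9 is bonded to C4. C4 is also bonded to O8 and carries a carbonyl oxygen. I write the reaction out: `CC(=O)C[CH2:5][c:7]1[n:2][o:9][c:4](=O)[o:8]1>>CC(=O)C[CH2:5][N:2]=[C:7]=[O:8].O=[C:4]=[O:9]`. As drawn, from left to right, this step is a loss of carbon dioxide from a dioxazolone to an isocyanate (the Lossen type).

Now I count the changes as drawn. C5-N2 forms. C5-C7 breaks. N2-O9 and C4-O8 break as well. That makes one bond forming and three breaking. On the right, C7 stands between N2 and O8, and C4 leaves with O9 and its carbonyl oxygen as carbon dioxide.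

From the structures one would expect N2-O9 to be the weak spot. The forecaster reasoned that N2-O9 would stretch first and open the ring. It reasoned that C4-O8 would then give way, and that carbon dioxide would leave with the shift of C5 from C7 to N2. The forecaster pictured two stages under one transition state. The forecaster judged that the transition state would be early, with C5-C7 and C5-N2 barely disturbed there. It expected those two bonds to change together later on, with the new bond forming as the old one went. The forecaster reasoned that such a ring should need heating to fragment, and it inferred a barrier height from that.

Now I follow the path. The level is B3LYP-D3(BJ)/def2-SVP in the gas phase and the energies are given in electronic energy, unless something else is named; a barrier is counted from the minimum at the reactant end of the path. Bond orders are Wiberg bond orders in the IAO basis and charges are IAO charges. I look at C4-O8 and N2-O9 on the climb. 24% into the stretch of the path in which the bonds change, the electronic energy at B3LYP-D3(BJ)/def2-SVP in the gas phase stands at 32.4 kcal/mol above the minimum at the reactant end of the path; C5-N2 is 2.32 Å long (bond order 0.04), C5-C7 is 1.53 Å long (0.93), N2-O9 is 1.71 Å long (0.66), C4-O8 is 1.97 Å long (0.37). The blind forecast that N2-O9 would give way before C4-O8 does not hold: at this point C4-O8 is the more broken of the two.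

Where does the transition state lie? The transition state comes at 40% of the stretch of the path in which the bonds change. The blind forecast that the transition state would be early does not hold: judged by how far the bond changes have come, the transition state is central.

How high is the climb? The calculation finds a barrier in electronic energy above the minimum at the reactant end of the path at B3LYP-D3(BJ)/def2-SVP in the gas phase that comes to 38.6 kcal/mol. Beside it stands a barrier in electronic energy above the minimum at the reactant end of the path at ωB97M-V/def2-TZVP//B3LYP-D3(BJ)/def2-SVP in the gas phase that comes to 41.9 kcal/mol. On height, the blind forecast of 36.0 kcal/mol for the barrier in electronic energy above the minimum at the reactant end of the path at B3LYP-D3(BJ)/def2-SVP in the gas phase lies 2.6 kcal/mol under the calculated value.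

Do C4-O8 and C5-C7 change together or one after the other? Along the path C5-C7 lags behind C4-O8. Now the pair C5-C7 and C5-N2. The blind forecast that the two bonds would change together along the path is left without a verdict here. I take the profile as a whole next. The forecast that the path would run in two stages does not hold: the path has a single stage.

I turn to C5-N2 and C5-C7 once more. 97% into the stretch of the path in which the bonds change, the electronic energy at B3LYP-D3(BJ)/def2-SVP in the gas phase stands at 12.5 kcal/mol below the minimum at the reactant end of the path; C5-N2 is 1.54 Å long (bond order 0.85), C5-C7 is 2.04 Å long (0.09), N2-O9 is 2.75 Å long (0.00), C4-O8 is 2.58 Å long (0.01). The point at 97% of that stretch is not the path's end: its energy stands 31.5 kcal/mol above the minimum at the product end of the path. For the whole step I have a reaction energy of -44.0 kcal/mol in electronic energy between the minima at the two ends of the path at B3LYP-D3(BJ)/def2-SVP in the gas phase.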